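In the reactant `COC[C@@H:3]([CH:9]=[CH2:5])[N+:1](C)(C)[O-:2]`, nitrogen N1 bears the formal positive charge and carries two methyl groups and the formally negative oxygen O2. Its remaining bond runs to C3, a stereogenic carbon that also holds one hydrogen, a methoxymethyl group and the vinyl unit, in which C9 stands next to C3 and C5 is the methylene end. The product is drawn as `COC/[CH:3]=[CH:9]/[CH2:5][O:2][N:1](C)C`. There O2 sits on C5, N1 keeps its two methyl groups and is neutral, and the methoxymethyl group stands on C3 of a trans double bond.

The step drawn here, read from left to right, is a [2,3]-Meisenheimer rearrangement of an allylic amine oxide.

Comparing the two drawings, C5-O2 forms and C3-N1 breaks. C5-C9 drops to a single bond and C9-C3 rises to a double bond.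

The forecaster reasoned that relief of the formal charge separation should make the step downhill. It expected a weak carbon-nitrogen bond to give way to a stronger carbon-oxygen bond. The forecaster pictured the barrier as mostly the cost of stretching the carbon-nitrogen bond. The forecaster argued that the absence of solvent would destabilize the reactant, lowering the barrier and making the reaction more exothermic.

The open questions are how high the saddle point stands and what the step releases. Unless something else is named, barriers are counted from the reactant at its lowest located minimum and given in electronic energy, in the gas phase, at ωB97M-V/def2-TZVP//B3LYP-D3(BJ)/def2-SVP. The calculation gives a barrier of 20.5 kcal/mol above the reactant at its lowest located minimum, in electronic energy at ωB97M-V/def2-TZVP//B3LYP-D3(BJ)/def2-SVP in the gas phase. The blind forecast of 23.0 kcal/mol for the barrier in electronic energy above the reactant at its lowest located minimum at ωB97M-V/def2-TZVP//B3LYP-D3(BJ)/def2-SVP in the gas phase turned out 2.5 kcal/mol too high.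

The same saddle point can be quoted in other kinds of energy, each adding a further term. Zero-point energy is the vibrational energy that a molecule keeps even in its lowest vibrational level. With this term included, the saddle point stands at a barrier of 19.1 kcal/mol above the reactant at its lowest located minimum, in electronic energy with zero-point energy at ωB97M-V/def2-TZVP//B3LYP-D3(BJ)/def2-SVP in the gas phase. The next term brings a barrier of 18.9 kcal/mol above the reactant at its lowest located minimum, in enthalpy at ωB97M-V/def2-TZVP//B3LYP-D3(BJ)/def2-SVP in the gas phase. The step to free energy gives a barrier of 19.5 kcal/mol above the reactant at its lowest located minimum, in free energy (harmonic, 1 atm) at ωB97M-V/def2-TZVP//B3LYP-D3(BJ)/def2-SVP in the gas phase. Its counterpart at the other standard state is a barrier of 19.5 kcal/mol above the reactant at its lowest located minimum, in free energy (harmonic, 1 M) at ωB97M-V/def2-TZVP//B3LYP-D3(BJ)/def2-SVP in the gas phase. Handling the low modes differently gives a barrier of 19.2 kcal/mol above the reactant at its lowest located minimum, in free energy (low modes after Grimme, 1 atm) at ωB97M-V/def2-TZVP//B3LYP-D3(BJ)/def2-SVP in the gas phase. Changing the standard state there gives a barrier of 19.2 kcal/mol above the reactant at its lowest located minimum, in free energy (low modes after Grimme, 1 M) at ωB97M-V/def2-TZVP//B3LYP-D3(BJ)/def2-SVP in the gas phase.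

The starting point of the count is a separate matter. A second zero is the minimum at the reactant end of the path, with a barrier of 16.1 kcal/mol above the minimum at the reactant end of the path, in electronic energy at ωB97M-V/def2-TZVP//B3LYP-D3(BJ)/def2-SVP in the gas phase.

The step then arrives at the product. The path shows a reaction energy of -15.4 kcal/mol between the minima at the two ends of the path, in electronic energy at ωB97M-V/def2-TZVP//B3LYP-D3(BJ)/def2-SVP in the gas phase. The geometry level shows a reaction energy of -18.6 kcal/mol between the minima at the two ends of the path, in electronic energy at B3LYP-D3(BJ)/def2-SVP in the gas phase. The overall count shows a reaction energy of -11.3 kcal/mol between the reactant and the product, each at its lowest located minimum, in electronic energy at ωB97M-V/def2-TZVP//B3LYP-D3(BJ)/def2-SVP in the gas phase. The blind forecast of -30.0 kcal/mol for the reaction energy in electronic energy between the reactant and the product, each at its lowest located minimum at ωB97M-V/def2-TZVP//B3LYP-D3(BJ)/def2-SVP in the gas phase turned out 18.7 kcal/mol too low.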